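The forecaster thought of charge before anything else. The step in front of it was this: `O(c1c(cc(c(c1)F)S(=O)(=O)Nc1sncn1)F)[C@H]1OC[C@H]([N:2](CCC[CH2:4][Br:8])[C@@H]1c1cc(Cl)cc(c1)Cl)C(C)C>>C([C@H]1[N+:2]2([C@@H]([C@H](OC1)Oc1c(cc(S(=O)(Nc3ncns3)=O)c(F)c1)F)c1cc(Cl)cc(c1)Cl)[CH2:4]CCC2)(C)C.[Br-:8]`. The reaction is a cyclisation in which an amine expels bromide from its own chain.

What do the structures show? In the reactant a four-carbon chain on N2 ends in C4, which carries Br8. The product is a cation with a new five-membered ring, and bromide stands apart as the anion. N2-C4 forms and C4-Br8 breaks.

How high should the barrier be? The forecaster reasoned that a neutral molecule gives a separated cation and anion in this step. It argued that in the gas phase the cost of that separation would fall almost entirely on the barrier. The forecaster expected the five-membered closure to be geometrically favorable and bromide to be a good leaving group. The forecaster reasoned that N2 would be hard to reach between the carbons bearing the isopropyl and dichlorophenyl groups. It also thought the ring oxygen and the electron-poor aryl group would reduce the electron density on N2. The forecaster thought the large polarizable framework might offset part of the charge cost. The forecaster weighed these points and named a figure.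

What should the two changing bonds look like at the transition state? The forecaster argued that in the gas phase this structure would need substantial ionic character. It expected a fairly late transition state with respect to the leaving group, with C4-Br8 strongly stretched. The forecaster reasoned that N2-C4 would be well formed but clearly longer than in the product. It reasoned that quaternizing N2 and the angle constraint of the tether would keep that distance open.

A neural network potential named OrbMol v2 provided energies and geometries. For what comes next, the scale is gas-phase electronic energy, from the path's first minimum.

How high is the barrier? The computation yields a 33.3 kcal/mol barrier. The blind guess of 28.0 kcal/mol for the barrier lay 5.3 kcal/mol too low. One initial conformer underlies the barrier.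

What does the whole step cost? The computed figure is an 8.2 kcal/mol reaction energy between the path's two minima, the products lying together as an ion pair.

How long is the bond to bromine? Next comes C4-Br8 measuring 1.95 Å in the path's first minimum, and beside it stands C4-Br8 measuring 2.55 Å in the transition structure. The forecast of 2.55 Å for C4-Br8 proved right to the printed digit.

And the new bond? The optimised structures give an N2-C4 distance of 1.53 Å in the path's last minimum, and beside it stands N2-C4 measuring 1.97 Å at the saddle. The forecast of 2.05 Å for N2-C4 lay 0.08 Å too long. The potential imitates ωB97M-V in def2-TZVPD. The reaction energy is uphill only because nothing solvates the ions in the gas phase: in a polar solvent such a ring closure runs downhill, to the ammonium salt.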